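`COc1cccc([CH2:2][CH2:8][S@@:5](C)=[O:7])c1`

On the left, a two-carbon chain links two groups: C2 carries the aromatic ring, which bears a methoxy group meta to the chain, and C8 carries the sulfinyl sulfur S5, which holds a methyl group and the oxygen O7. As drawn, the reaction is `COc1cccc([CH2:2][CH2:8][S@@:5](C)=[O:7])c1>>COc1cccc([CH:2]=[CH2:8])c1.C[S:5][OH:7]`. The step drawn here, read from left to right, is a sulfoxide syn elimination. The reactant `COc1cccc([CH2:2][CH2:8][S@@:5](C)=[O:7])c1` has a defined configuration drawn at S5, and C2 and C8 are both methylene carbons in it, with H2 one of the two hydrogens on C2. Two molecules stand on the right. The first, `[CH2:8]=[CH:2]c1cccc(OC)c1`, is a styrene with C2 and C8 as the two carbons of its vinyl group: C2 keeps one hydrogen and C8 is a methylene end. The second, `C[S:5][OH:7]`, is methanesulfenic acid, in which S5 is bonded to the methyl group and to O7, and O7 is bonded to the former H2. H2 passes from C2 to O7: H2-O7 is the new bond, and H2-C2 is lost. C8-S5 breaks, which parts the sulfur fragment from the chain. C2-C8 rises to a double bond. The sulfur-oxygen bond is drawn double in the reactant and single in the acid.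

One set of geometries, optimised at B3LYP-D3(BJ)/def2-SVP, serves both levels; electronic energies in the gas phase are used throughout; reaction energies are differences between the separate, relaxed molecules of the two sides. The reaction energy of this step is 12.1 kcal/mol at B3LYP-D3(BJ)/def2-SVP, 19.1 kcal/mol at ωB97M-V/def2-TZVP, a shift of +7.0 kcal/mol. Within the class, over 87 counted steps, shifts run from +4.6 kcal/mol to +7.3 kcal/mol in eight cases of ten, with a median of +6.2 kcal/mol; this step, one of those counted, lies inside that span. For a further step of this class, the estimate of the reaction energy at ωB97M-V/def2-TZVP is the value at B3LYP-D3(BJ)/def2-SVP plus 6.2 kcal/mol, with a margin of 1.6 kcal/mol, that span's farthest reach from its median; such a margin covers the move from one level to the other and says nothing of the error left at the second. This step by the rule: 12.1 kcal/mol plus 6.2 kcal/mol comes to 18.3 kcal/mol; at ωB97M-V/def2-TZVP the calculation gives 19.1 kcal/mol; the difference, 0.8 kcal/mol, is inside the margin.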